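`FC(F)(F)c1cccc([C:6]2=[CH:9][CH2:4][S:8][CH:2]=[CH:5]2)c1>>FC(F)(F)c1cccc(/[C:6]([CH:9]=[CH2:4])=[CH:5]/[CH:2]=[S:8])c1`

`[CH:6]1=[CH:9][CH2:4][S:8][CH:2]=[CH:5]1>>[CH:6](/[CH:9]=[CH2:4])=[CH:5]/[CH:2]=[S:8]`

Read from left to right, both reactions drawn here are of one class: each is a six-electron ring opening of a 2H-thiopyran, in which the bond from sulfur to the saturated ring carbon breaks, to an open-chain thiocarbonyl compound with a cis middle double bond.

One thing separates the two starting rings: in the 3-(trifluoromethyl)phenyl member C6 carries a benzene ring with a trifluoromethyl group at its meta position, and in the hydrogen member C6 carries a plain hydrogen. The rest of the drawing is shared. Each starting material is a six-membered ring of five carbons and one sulfur. Walking round it from sulfur, the atoms run S8, C2, C5, C6, C9, C4 and back to S8. C4 is the methylene carbon, the one saturated ring atom, and the ring double bonds are C5-C2 and C9-C6.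

Push the arrows round the ring and the same thing happens in both members. S8-C4 breaks, no new bond forms, and the ring opens to a chain. S8-C2 rises to a double bond, C6-C5 rises to a double bond and C4-C9 rises to a double bond. C5-C2 drops to a single bond, and C9-C6 drops to a single bond.

The changed group stands on C6, across the ring from S8. C6 is bonded to neither end of the breaking bond: C9 lies between it and C4, and C5 and C2 lie between it and S8. The group stays on C6 in the product.

Each product is an open chain with a thioaldehyde end at C2, a vinyl group of C9 and C4 attached to C6, and C6-C5 as the cis middle double bond.

The level B3LYP-D3(BJ)/def2-SVP and the gas phase apply to every barrier here; a barrier means, for both members, the height above the reactant at its lowest located minimum; at 1.0 kcal/mol or less a gap counts as too close to call; each structure is optimised at B3LYP-D3(BJ)/def2-SVP, and the harmonic frequencies are computed on it at the same level; the free energies are for 298.15 K, each molecule taken as an ideal gas at 1 atm. For the 3-(trifluoromethyl)phenyl member the barrier in electronic energy is 23.1 kcal/mol, for the hydrogen member it is 24.1 kcal/mol; the gap, 1.0 kcal/mol, is too close to call. The 3-(trifluoromethyl)phenyl member's barrier stands at 21.2 kcal/mol and the hydrogen member's at 22.7 kcal/mol in free energy: the two lie 1.5 kcal/mol apart, and the 3-(trifluoromethyl)phenyl member has the lower barrier. From electronic energy to free energy the 3-(trifluoromethyl)phenyl member's barrier moves by -1.9 kcal/mol and the hydrogen member's by -1.4 kcal/mol: the gap (the hydrogen member's barrier less the 3-(trifluoromethyl)phenyl member's) goes from +1.0 kcal/mol to +1.5 kcal/mol and so moves by 0.5 kcal/mol. Across 263 counted pairs of 242 reactions in this class, 1.6 kcal/mol is the median size of a barrier's move and 0.2 kcal/mol that of a gap's; eight of ten gaps move by 0.7 kcal/mol or less; among the 160 pairs with a called gap in electronic energy the order is the same in free energy for 150, the other way round for none and too close to call for 10; this pair is one of those counted. Turning to a further pair of the class, what the gap is in electronic energy serves as the estimate in free energy, and eight of ten stay within 0.7 kcal/mol of that; the barriers themselves move at least twice as far: 1.6 kcal/mol in the median against 0.2 kcal/mol; what is counted is what the change of the kind of energy does to a pair's gap, not the error of the harmonic treatment. This pair's own move of the gap, 0.5 kcal/mol, lies within the 0.7 kcal/mol that covers eight cases of ten; and an order that cannot be called in electronic energy is called in free energy: the lower barrier is the 3-(trifluoromethyl)phenyl member's.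

How often such an estimate holds was counted on some computed cases of the class; for further cases it may hold less often.

On the same geometries the more reliable ωB97M-V/def2-TZVP gives electronic barriers of 31.1 kcal/mol for the 3-(trifluoromethyl)phenyl member and 31.9 kcal/mol for the hydrogen member.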